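The bonds to be made and broken are read off the labels of this reaction: `COC(=O)[CH-:2][S@+:8](C)[CH2:4][C:5](Cl)=[CH2:9]>>COC(=O)[C@@H:2]([CH2:9][C:5](Cl)=[CH2:4])[S:8]C`. The step drawn here, read from left to right, is a [2,3]-sigmatropic rearrangement of an allylic sulfonium or ammonium ylide. The bond to make is C9-C2, and the bond to break is C4-S8. The starting material is a sulfonium ylide with two formal charges as drawn: plus on S8 and minus on C2. S8 bears three carbon groups: a methyl group, C2 and the methylene carbon C4. Besides its bond to S8, C2 bears one hydrogen and the methyl ester group, joined through the carbonyl carbon of the ester. From C4 the chain runs to C5, which bears a chlorine atom and is doubly bonded to C9, a terminal methylene carbon. C9 is reached from S8 through C4 and C5, so the carbon that gains a bond to C2 stands at the other end of the alkene from the carbon that parts from sulfur. The alkene shifts in the same step: C5-C4 rises to a double bond and C9-C5 drops to a single bond. The product is a neutral sulfide with no formal charges. C2 now bears hydrogen, the ester group, S8 and C9, S8 bears the methyl group and C2, and C5 keeps its chlorine atom, with C4 as the new terminal methylene carbon. The reactant is drawn with a defined configuration at S8, and the product with one at C2. Both barriers are electronic energies in the gas phase, counted from the reactant at its lowest located minimum, on geometries from B3LYP-D3(BJ)/def2-SVP. Between M06-2X/def2-TZVP and ωB97M-V/def2-TZVP this step's barrier moves by +1.5 kcal/mol: from 15.0 kcal/mol to 16.5 kcal/mol. Its class, 31 steps computed alike, has a median of +1.0 kcal/mol for that change, with eight of ten from +0.5 kcal/mol to +1.5 kcal/mol: this step lies at the upper edge of that span. For a next step of this class computed alike: add the class's median to the barrier at M06-2X/def2-TZVP and allow for 0.5 kcal/mol: in eight of ten or more of these steps the sum lay that near the barrier at ωB97M-V/def2-TZVP. This step's own sum, 16.0 kcal/mol, misses its barrier at ωB97M-V/def2-TZVP by 0.5 kcal/mol: within the allowance; with nothing added the two barriers lie 1.5 kcal/mol apart; this step is itself among the 31 steps counted.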